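The forecaster saw the structures, the bonds that change, the level and the medium. Of the calculation's numbers it saw none. The step in front of it was this: `C[CH:6](C)[NH:2]/[C:7](N)=[N:8]/O>>[H]/[N:2]=[C:7](\N)[N:8](O)[CH:6](C)C`.

What can be read off the drawing? The isopropyl carbon C6 is bonded to N2 on the left and to N8 on the right. N2 and N8 both sit on C7, which also carries an amino group, and N8 bears the hydroxyl group. So C6-N8 forms and C6-N2 breaks, while N2-C7 rises to a double bond and C7-N8 drops to a single bond. The reacting atoms C6, N2, C7 and N8 form a ring of four atoms at the transition state.

What should the saddle point look like from there? The forecaster reasoned that the shift would be geometrically awkward, with C6 unable to keep good overlap with both nitrogens at once. It expected C6 to take on carbocation character, helped by its two methyl groups. The forecaster judged the two nitrogen ends to be roughly balanced, so the saddle point should sit centrally. Both C6-N2 and C6-N8 should be stretched there. The forecaster expected C6-N8 to be marginally the longer of the two because the hydroxylated nitrogen should be the weaker nucleophile. The forecaster reasoned that cation stabilisation would only partly make up for the four-centre geometry and the lost amidine conjugation, and that this balance should set the barrier.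

Where do the two nitrogens stand from C6? For the bond that breaks, the calculation has a C6-N2 distance of 1.47 Å at the reactant end of the path and a C6-N2 distance of 2.26 Å at the transition state. The forecast of 2.15 Å for C6-N2 was 0.11 Å too short, which counts as a hit.

On the other side, the computed path has a C6-N8 distance of 1.47 Å at the product end of the path and a C6-N8 distance of 2.25 Å at the transition state. The forecast of 2.22 Å for C6-N8 was 0.03 Å too short, which counts as a hit.

How far has the bonding itself moved at that point? The bond orders are of Wiberg's kind, in the IAO basis and the charges are IAO charges, at B3LYP-D3(BJ)/def2-SVP. The saddle point carries a C6-N8 bond order of 0.32 at the transition state and a C6-N2 bond order of 0.38. Around C7 the optimised structure has an N2-C7 bond order of 1.43 and a C7-N8 bond order of 1.35. In terms of progress, C6-N8 stands at 33% of its change in bond order, and C6-N2 stands at 62% of its change in bond order. The two forming and breaking bonds have made 48% of their change in bond order on average. The blind forecast that the transition state would be central holds: the saddle point is central.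

Do the two bonds keep pace along the path? Along the path the bonds change in one stage, with a synchronicity of 0.69 at the transition state. Along the path C6-N8 lags behind C6-N2. The saddle point has a single imaginary frequency of 479i cm-1. C6-N2 makes up 77% of the stretching of the two forming and breaking bonds in the imaginary mode, and C6-N8 makes up 23% of the stretching of the two forming and breaking bonds in the imaginary mode.

What happens to the charge on the two nitrogens? The atom that C6 departs from carries -0.36 e on N2 at the reactant end of the path and -0.55 e on N2 at the transition state. The atom that receives it carries -0.27 e on N8 at the reactant end of the path and -0.26 e on N8 at the transition state.

What remains is the cost of the shift. Energies are given in electronic energy at M06-2X/def2-TZVP//B3LYP-D3(BJ)/def2-SVP in the gas phase, unless something else is named, and a barrier is counted from the minimum at the reactant end of the path. The step as a whole comes with a reaction energy of 1.9 kcal/mol in electronic energy between the minima at the two ends of the path at M06-2X/def2-TZVP//B3LYP-D3(BJ)/def2-SVP in the gas phase. The climb itself comes out as a barrier of 74.8 kcal/mol in electronic energy above the minimum at the reactant end of the path at M06-2X/def2-TZVP//B3LYP-D3(BJ)/def2-SVP in the gas phase. The blind forecast of 52.0 kcal/mol for the barrier in electronic energy above the minimum at the reactant end of the path at M06-2X/def2-TZVP//B3LYP-D3(BJ)/def2-SVP in the gas phase was 22.8 kcal/mol too low.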